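Notes on this step, as drawn: `COC(=O)[CH:1]=[N+:6]=[N-:7].COC(OC)[C:4]#[CH:5]>>COC(=O)[C@@H:1]1[N:6]=[N:7][C:4](C(OC)OC)=[CH:5]1`.

On first sight the forecaster pictured the diazo compound as a three-atom dipole and the alkyne as the two-atom partner. As drawn, from left to right, this step is a 1,3-dipolar cycloaddition of a diazo compound to an alkyne. Partner A is `COC(=O)[CH:1]=[N+:6]=[N-:7]`, which bears C1, N6 and N7, and partner B is `[CH:5]#[C:4]C(OC)OC`, which bears C4 and C5.

Reading the drawing atom by atom: C1 bears the ester group and a hydrogen, and it is joined to N6, which is joined to the terminal N7. C5 is the terminal alkyne carbon with its hydrogen, and C4 is the internal alkyne carbon, bearing the acetal group with its two methoxy groups. Two bonds form, C1-C5 and N7-C4, so a five-membered ring closes with N6 and N7 next to each other in it. C1-N6 drops to a single bond, and C5-C4 drops from a triple to a double bond. The ester and the acetal group stay where they are, on C1 and C4, and C5 keeps its hydrogen in the ring.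

What could a reader of the structures say about the saddle point from here? The forecaster reasoned that the diazo carbon C1 would carry the nucleophilic character of the dipole. It expected the ester to drain some of that character. It thought that C5 would be the more open and more electron-poor end of the triple bond. It reasoned that C1-C5 should be the shorter of the two contacts. It judged that the acetal group on C4 would slow the approach of N7 and leave N7-C4 clearly longer.

For the height, the forecaster argued that the alkyne would offer a stiff, linear pair of reacting carbons. It assumed that the ester would deactivate the dipole. It concluded that these two features should put a definite barrier above the complex of the two partners. It expected both new bonds to be still short of their final ring values and the alkyne to be only slightly bent. It concluded that the transition state should come early on the path.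

Over to the computed structure. At the saddle point the reacting atoms form a ring of five atoms, and the ester carbonyl group is s-trans to the reacting C1-N6 bond. The optimised structure carries a single imaginary frequency of 476i cm-1. Along the path the bonds change in one stage.

Start with the terminal alkyne carbon. The calculation finds a C1-C5 distance of 2.20 Å at the transition state. The forecast of 2.20 Å for C1-C5 is exactly the calculated value and counts as a hit.

Now the other end of the dipole, where the computed geometry has an N7-C4 distance of 2.26 Å. The forecast of 2.50 Å for N7-C4 is 0.24 Å longer than the calculated value. The path ends at a C1-C5 distance of 1.49 Å at the product end of the path and an N7-C4 distance of 1.43 Å.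

Next, the bonding itself. By bond order is meant the Wiberg bond order in the IAO basis, by charge the IAO charge, at B3LYP-D3(BJ)/def2-SVP. The forming bonds carry a bond order of 0.32 for C1-C5 at the transition state and a bond order of 0.27 for N7-C4. Inside the partners, the saddle point holds a bond order of 1.25 for C1-N6, a bond order of 2.54 for C5-C4 and a bond order of 2.31 for N6-N7.

How far have the forming bonds come? C1-C5 stands at 32% of its change in bond order, and N7-C4 stands at 25% of its change in bond order. The two forming bonds have made 28% of their change in bond order on average. The structure has a synchronicity of 0.88 at the transition state. The blind forecast that the transition state would be early holds: this is an early transition state.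

Charge moves across too: partner A has given up 0.07 e of charge at the transition state, and partner B has taken up 0.07 e of charge at the transition state. On the orbital side, the gap from the HOMO of partner B to the LUMO of partner A at B3LYP-D3(BJ)/def2-SVP, 5.4 eV, is smaller than the gap from the HOMO of partner A to the LUMO of partner B at B3LYP-D3(BJ)/def2-SVP, 7.5 eV.

Then the energies. What follows is electronic energy at ωB97M-V/def2-TZVP on geometries from B3LYP-D3(BJ)/def2-SVP in the gas phase, with each barrier counted from the complex of the two partners, wherever nothing else is named. Getting each partner into shape comes at a price: the electronic distortion energy of partner A at B3LYP-D3(BJ)/def2-SVP in the gas phase, 20.7 kcal/mol, is larger than that of partner B, 8.7 kcal/mol. The 20.7 kcal/mol of electronic energy to distort partner A, the 8.7 kcal/mol of electronic energy to distort partner B and the electronic interaction energy of -15.6 kcal/mol between them add up to the barrier of 13.8 kcal/mol in electronic energy above the separated molecules at B3LYP-D3(BJ)/def2-SVP in the gas phase.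

For the step as a whole, the calculation gives a -42.5 kcal/mol reaction energy between the minima at the two ends of the path, in electronic energy at ωB97M-V/def2-TZVP//B3LYP-D3(BJ)/def2-SVP in the gas phase. The climb to the saddle point comes out as a 23.5 kcal/mol barrier above the complex of the two partners, in electronic energy at ωB97M-V/def2-TZVP//B3LYP-D3(BJ)/def2-SVP in the gas phase. The blind forecast of 18.0 kcal/mol for the barrier in electronic energy above the complex of the two partners at ωB97M-V/def2-TZVP//B3LYP-D3(BJ)/def2-SVP in the gas phase lies 5.5 kcal/mol under the calculated value.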